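The forecaster's first thought on seeing `CC[C:3]1=[CH:1][C@:5](C)([C:8](=O)OC)[CH:9]=[CH:2]1>>CC[C:3]1=[CH:2][CH:9]=[C:5](C)[C@H:1]1[C:8](=O)OC` was of a five-membered ring with one saturated carbon in it. I look at that ring myself. I go round it: C3, C1, C5, C9, C2. C5 is the saturated carbon. It carries a methyl group and the ester group, whose carbon is C8. C3 carries an ethyl group. On the left, C1-C3 and C2-C9 are drawn double. C1 is a ring neighbour of C5, and it bears one hydrogen.

Now the right side. The ester carbon is bonded to C1, and C5 has become an alkene carbon. The methyl group stays on C5. The ethyl group stays on C3. Both sides hold the same atoms, and the ester group stays whole. I write the changes down one at a time. C8-C5 breaks. C8-C1 forms. C5-C9 rises to a double bond. C3-C2 rises to a double bond. C1-C3 drops to a single bond. C2-C9 drops to a single bond. That is my reading of the drawing, and I commit to it.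

As drawn, from left to right, this step is a [1,5]-sigmatropic shift of an acyl group around a cyclopentadiene ring.

Now I follow the forecaster's reasoning. The forecaster reasoned that C8 was trigonal. The forecaster argued that its pi system could reach both ends of the ring fragment at once. That should bring the barrier beneath that of a simple alkyl shift. It should still stay above that of a hydrogen shift. The forecaster judged the step to be close to thermoneutral. The forecaster concluded with a single figure for the barrier.

The geometry came next. The forecaster pictured C8 bridging C5 and C1 at the transition state. Both partial bonds should be stretched past a normal single bond, and the two should be roughly equal. The breaking bond to C5 should be marginally longer than the forming one to C1. The forecaster judged the event symmetric in look. The transition state should then lie centrally between reactant and product.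

I turn to the calculation and take one question at a time. Is there a saddle point? The optimised structure has a single imaginary frequency of 622i cm-1. The path runs in one stage.

How high is the climb? What follows is enthalpy at ωB97M-V/def2-TZVP on geometries from B3LYP-D3(BJ)/def2-SVP in the gas phase wherever nothing else is named, with each barrier counted from the minimum at the reactant end of the path. The calculation yields a barrier in enthalpy above the minimum at the reactant end of the path at ωB97M-V/def2-TZVP//B3LYP-D3(BJ)/def2-SVP in the gas phase that comes to 29.5 kcal/mol. The blind forecast of 29.0 kcal/mol for the barrier in enthalpy above the minimum at the reactant end of the path at ωB97M-V/def2-TZVP//B3LYP-D3(BJ)/def2-SVP in the gas phase was 0.5 kcal/mol too low, which counts as a hit. Next comes a reaction energy in enthalpy between the minima at the two ends of the path at ωB97M-V/def2-TZVP//B3LYP-D3(BJ)/def2-SVP in the gas phase that comes to -1.8 kcal/mol.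

Now the distances to C8. The reactant has a C8-C5 distance of 1.53 Å at the reactant end of the path. The saddle point has a C8-C5 distance of 1.86 Å at the transition state. The forecast of 2.20 Å for C8-C5 was 0.34 Å too long. For the forming bond I read a C8-C1 distance of 1.85 Å. The forecast of 2.15 Å for C8-C1 was 0.30 Å too long. The product has a C8-C1 distance of 1.52 Å at the product end of the path. I set the two saddle-point distances side by side. C8-C1 at the transition state, 1.85 Å, and C8-C5, 1.86 Å, are about the same.

What do the atoms carry? Bond orders are Wiberg bond orders in the IAO basis and charges are IAO charges, at B3LYP-D3(BJ)/def2-SVP. The migrating carbon shows a charge of 0.52 e on C8 at the reactant end of the path and a charge of 0.51 e on C8 at the transition state. The carbon it leaves shows a charge of -0.01 e on C5 at the reactant end of the path and a charge of 0.01 e on C5 at the transition state. The carbon it reaches shows a charge of -0.17 e on C1 at the reactant end of the path and a charge of -0.16 e on C1 at the transition state.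

Then the bonds at the saddle point. The two bonds to the ester carbon appear as C8-C1 with a bond order of 0.45 and C8-C5 with a bond order of 0.46. In the ring I find C5-C9 with a bond order of 1.30 and C3-C2 with a bond order of 1.39. The remaining two ring bonds appear as C1-C3 with a bond order of 1.32 and C2-C9 with a bond order of 1.47.

Last question: how far has the step come at the saddle point? C8-C1 has made 47% of its change in bond order. C8-C5 has made 51% of its change in bond order. On average the two forming and breaking bonds stand at 49% of their change in bond order. Of the stretching of the two forming and breaking bonds in the imaginary mode, C8-C1 makes up 52%. The blind forecast that the transition state would be central holds: this is a central transition state.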